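`Clc1cccc([N:9]=[N+:8]=[N-:5])c1.CS(=O)(=O)/[CH:7]=[CH:6]/C`

Two bonds have to be made, N9-C6 and N5-C7, and I want the drawing in front of me to place them: `Clc1cccc([N:9]=[N+:8]=[N-:5])c1.CS(=O)(=O)/[CH:7]=[CH:6]/C>>CS(=O)(=O)[C@H:7]1[N:5]=[N:8][N:9](c2cccc(Cl)c2)[C@@H:6]1C`. As drawn, from left to right, this step is a 1,3-dipolar cycloaddition of an azide to an alkene.

Reading the drawing, the azide is a chain of three nitrogens on a chlorophenyl ring. N9 is the nitrogen bonded to that ring, N8 sits in the middle with the formal plus charge, and N5 is the end nitrogen with the formal minus charge. The alkene has two carbons: C7 carries the methylsulfonyl group and C6 carries a methyl group. So N9, with its ring, ends up on the methyl-bearing carbon, and N5 ends up on the carbon with the sulfur group. Nothing is cut as drawn; C6-C7 and N8-N9 each drop to a single bond. N8 takes no new partner and stays between N5 and N9. The product has a five-membered ring of three nitrogens and two carbons, with no formal charges left. The sulfur group keeps both its oxygens and its own methyl. Two new stereocentres appear, at C6 and C7.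

I need two conventions before any numbers. The setting, unless another is named: electronic energy, B3LYP-D3(BJ)/def2-SVP, the gas phase, with a barrier measured from the complex of the two partners. For how far a bond has moved, the bond orders are of Wiberg's kind, in the IAO basis.

Take the atom pairs N9-C6 and N5-C7: once 26% of the stretch of the path in which the bonds change lies behind, the electronic energy at B3LYP-D3(BJ)/def2-SVP in the gas phase has come to 19.9 kcal/mol above the complex of the two partners; N9-C6 measures 2.32 Å (bond order 0.15), N5-C7 measures 2.39 Å (0.15).

Where does the transition state lie? The transition state is reached at 44% of the stretch of the path in which the bonds change. How high is it? In the calculation, the step has a barrier that comes to 22.4 kcal/mol above the complex of the two partners, in electronic energy at B3LYP-D3(BJ)/def2-SVP in the gas phase. A second calculation has a barrier that comes to 26.2 kcal/mol above the complex of the two partners, in electronic energy at ωB97M-V/def2-TZVP//B3LYP-D3(BJ)/def2-SVP in the gas phase.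

How far have the two forming bonds come at the transition state? The two forming bonds have made 33% of their change in bond order at the transition state, on average: by that measure (under 40% early, over 60% late) it is early; where it lies on the way, in per cent of the stretch, is another measure. Is N5-C7 or N9-C6 further along there? N5-C7 and N9-C6 are about equally far along at the transition state. And along the path, do the two bonds change together or one after the other? Along the path N5-C7 and N9-C6 change together. Along the path the bonds change in one stage. Bond by bond, N5-C7 reaches half of its change at 56% of the stretch of the path in which the bonds change, and N9-C6 reaches half of its change at 58% of that stretch.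

Now look again at the atom pairs N9-C6 and N5-C7: once 76% of the stretch of the path in which the bonds change lies behind, the electronic energy at B3LYP-D3(BJ)/def2-SVP in the gas phase has come to 10.5 kcal/mol above the complex of the two partners; N9-C6 measures 1.84 Å (bond order 0.68), N5-C7 measures 1.79 Å (0.77). From the point at 76% of that stretch the energy has 30.5 kcal/mol yet to fall to the minimum at the product end of the path. The calculation gives a -20.0 kcal/mol reaction energy between the minima at the two ends of the path, in electronic energy at B3LYP-D3(BJ)/def2-SVP in the gas phase.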